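`C[N+:3]([CH-:5][C:8](CC#N)=[CH2:1])=[CH2:9]>>C[N:3]1[CH:5]=[C:8](CC#N)[CH2:1][CH2:9]1`

`CC(C)(C)O[C:8](=[CH2:1])[CH-:5][N+:3](C)=[CH2:9]>>CC(C)(C)O[C:8]1=[CH:5][N:3](C)[CH2:9][CH2:1]1`

The two reactions shown share their class: either one, taken from left to right as drawn, is a 1,5-electrocyclisation of a C-vinyl azomethine ylide.

Note to self: both reactions share the five reacting atoms C1, N3, C5, C8 and C9, and the drawn change among them is identical. Left-hand side, either member: an open chain with a positive charge on N3 and a negative charge on C5. N3 has a double bond to the methylene end C9 and a single bond to C5; C5 is joined to C8, and C8 has a double bond to the methylene end C1. Right-hand side, either member: a neutral five-membered ring of N3, C5, C8, C1 and C9. New on the right is the C9-C1 single bond, which closes the ring. C5-C8 rises to a double bond, while N3-C9 and C8-C1 each drop to a single bond. Both formal charges are gone. The one group that changes stands on C8: the cyanomethyl member has a cyanomethyl group there, joined through its methylene carbon, and the tert-butoxy member has a tert-butoxy group, joined through its oxygen. So on both sides the group is attached directly to an atom whose bonds change: on the left to the chain carbon between C5 and C1, on the right to the ring carbon between them.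

Right-hand side less left-hand side, taken between the reactant and the product, each at its lowest located minimum: that is either member's reaction energy; neither kind of energy has structures of its own: structures and harmonic frequencies are those of B3LYP-D3(BJ)/def2-SVP; neither the level nor the medium changes: each number is a reaction energy at B3LYP-D3(BJ)/def2-SVP in the gas phase; reaction energies are ranked with their signs, the more negative being the lower, and not ranked at 1.0 kcal/mol or less apart; each free energy is that of ideal gases at 1 atm and 298.15 K.

In electronic energy the reaction energy of the cyanomethyl member is -38.7 kcal/mol and that of the tert-butoxy member -35.6 kcal/mol; the cyanomethyl member's reaction energy is the lower of the two, by 3.1 kcal/mol.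

The cyanomethyl member has a reaction energy of -35.7 kcal/mol in free energy, the tert-butoxy member one of -32.8 kcal/mol: the cyanomethyl member is lower in reaction energy by 2.9 kcal/mol.

The tert-butoxy member's reaction energy less the cyanomethyl member's equals the energy of an exchange on paper, in which the tert-butoxy member's reaction runs forwards and the cyanomethyl member's backwards.

On going from electronic energy to free energy the reaction energy of the cyanomethyl member shifts by +3.0 kcal/mol, the one of the tert-butoxy member by +2.8 kcal/mol; the difference was +3.1 kcal/mol and becomes +2.9 kcal/mol: a change of 0.2 kcal/mol.

From 78 reactions of this class 122 pairs were formed and counted: the median shift of a reaction energy is 2.7 kcal/mol in size, the median change of a difference 0.3 kcal/mol; eight in ten differences change by 0.9 kcal/mol or less; 107 pairs can be ranked in electronic energy, and in free energy the ranking is unchanged in 100, reversed in none and lost, as too close, in 7; this pair is part of that count.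

For a pair of the class that was not counted, take the difference in free energy to be its value in electronic energy: within 0.9 kcal/mol of that value eight times out of ten; the lower member stays the lower in 100 of 107 pairs that can be ranked; the 0.3 kcal/mol of a difference compares with 2.7 kcal/mol for a reaction energy on its own: at least double; whether the harmonic treatment is right in itself, these counts do not say.

This pair: a change of 0.2 kcal/mol in the difference, within the 0.9 kcal/mol that covers eight pairs in ten; the ranking is the same both times: the cyanomethyl member lies lower in electronic energy and in free energy.

How often such an estimate holds was counted on some computed cases of the class; for further cases it may hold less often.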